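`[H]/[N:4]=[C:1](\C)[C:5](=C)[C:9](C)=O`

Four atoms make the ring in which everything changes at the saddle point: C9, N4, C1 and C5. I start there and read the rest off the drawing.

The reactant is `[H]/[N:4]=[C:1](\C)[C:5](=C)[C:9](C)=O`. C1 carries a methyl group and is doubly bonded to N4, which bears one hydrogen. C1 is also bonded to C5. C5 has a terminal methylene group and holds the acetyl carbon C9.

The product is `C=[C:5]=[C:1](C)[NH:4][C:9](C)=O`. Now C9 is attached to N4. So the acetyl group has moved across. I write down the bonds. C9-N4 forms. C9-C5 breaks. C5-C1 rises to a double bond. C1-N4 drops to a single bond. One bond made, one bond lost, two bonds shifted between them. C5 ends with two double bonds, one to the methylene carbon and one to C1. N4 keeps its hydrogen and ends as an amide nitrogen.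

That is the step. One acetyl group passes from carbon to nitrogen through a ring of four reacting atoms at the transition state.

Now I need energies, and I fix the convention: the level is B3LYP-D3(BJ)/def2-SVP in the gas phase and the energies are given in electronic energy, unless something else is named; a barrier is counted from the minimum at the reactant end of the path.

How high is the saddle point? At the level that gave the structures, the calculation finds a 48.9 kcal/mol barrier in electronic energy above the minimum at the reactant end of the path at B3LYP-D3(BJ)/def2-SVP in the gas phase. And where does the product end lie? I get a reaction energy in electronic energy between the minima at the two ends of the path at B3LYP-D3(BJ)/def2-SVP in the gas phase that comes to 4.1 kcal/mol.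

These are numbers of one level. What do the other levels say, as single points on the same optimised structures? I take them in turn.

I begin with the same name minus the dispersion term, same basis set. This single point yields a 47.9 kcal/mol barrier in electronic energy above the minimum at the reactant end of the path at B3LYP/def2-SVP//B3LYP-D3(BJ)/def2-SVP in the gas phase. As for the shift, going from B3LYP-D3(BJ)/def2-SVP to B3LYP/def2-SVP//B3LYP-D3(BJ)/def2-SVP, in electronic energy in the gas phase, moves the barrier, counted from the minimum at the reactant end of the path, by 0.9 kcal/mol, which counts as about the same. The two ends of the path are separated here by a reaction energy in electronic energy between the minima at the two ends of the path at B3LYP/def2-SVP//B3LYP-D3(BJ)/def2-SVP in the gas phase that comes to 3.1 kcal/mol.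

Next, another functional with another basis set. I note a 52.1 kcal/mol barrier in electronic energy above the minimum at the reactant end of the path at M06-2X/def2-TZVP//B3LYP-D3(BJ)/def2-SVP in the gas phase. Against the geometry's own level, going from B3LYP-D3(BJ)/def2-SVP to M06-2X/def2-TZVP//B3LYP-D3(BJ)/def2-SVP, in electronic energy in the gas phase, raises the barrier, counted from the minimum at the reactant end of the path, by 3.3 kcal/mol. For the two minima I write down a reaction energy in electronic energy between the minima at the two ends of the path at M06-2X/def2-TZVP//B3LYP-D3(BJ)/def2-SVP in the gas phase that comes to 4.5 kcal/mol.

One level is left. It returns a 51.7 kcal/mol barrier in electronic energy above the minimum at the reactant end of the path at ωB97M-V/def2-TZVP//B3LYP-D3(BJ)/def2-SVP in the gas phase. The product end comes with a reaction energy in electronic energy between the minima at the two ends of the path at ωB97M-V/def2-TZVP//B3LYP-D3(BJ)/def2-SVP in the gas phase that comes to 6.6 kcal/mol. What remains is the shift: going from B3LYP-D3(BJ)/def2-SVP to ωB97M-V/def2-TZVP//B3LYP-D3(BJ)/def2-SVP, in electronic energy in the gas phase, raises the barrier, counted from the minimum at the reactant end of the path, by 2.9 kcal/mol.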